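`CC(C)(c1cccc(Cl)c1)[C:8]#[CH:3].C[B:7](Cl)[Cl:5]`

The bonds to make are C8-B7 and C3-Cl5, and the bond to break is B7-Cl5, in the step `CC(C)(c1cccc(Cl)c1)[C:8]#[CH:3].C[B:7](Cl)[Cl:5]>>CC(C)(c1cccc(Cl)c1)/[C:8](=[CH:3]/[Cl:5])[B:7](C)Cl`. The alkyne `[CH:3]#[C:8]C(C)(C)c1cccc(Cl)c1` brings C8 and C3, joined by a triple bond. C3 is the terminal carbon and carries one hydrogen. C8 is the inner carbon and is tied to a carbon that holds two methyl groups and a benzene ring, and that ring has a chlorine of its own, meta to the point of attachment. The boron compound `C[B:7](Cl)[Cl:5]` brings B7, which holds one methyl group and two chlorines. One of those two chlorines is Cl5, which has to pass from B7 to C3. The product `C[B:7](Cl)/[C:8](=[CH:3]\[Cl:5])C(C)(C)c1cccc(Cl)c1` has B7 on C8 and Cl5 on C3, with a double bond between C8 and C3, and B7 keeps its methyl group and its other chlorine. Four atoms carry all of this: C8, C3, B7 and Cl5.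

The step drawn here, read from left to right, is a haloboration of an alkyne, boron and the halogen adding to one side over four centres.

Three things need the calculation: the place of the transition state, its height and the order in which the bonds change. Here the level is B3LYP-D3(BJ)/def2-SVP in the gas phase, energies are told in electronic energy and a barrier is measured from the complex of the two partners, save where something else is named. The charges are IAO charges and the bond orders are of Wiberg's kind, in the IAO basis.

Along the path, for the atoms C8, B7, C3 and Cl5, the point at 25% of the stretch of the path in which the bonds change has an electronic energy at B3LYP-D3(BJ)/def2-SVP in the gas phase of 20.1 kcal/mol above the complex of the two partners, with 2.04 Å for C8-B7 (bond order 0.31), 2.65 Å for C3-Cl5 (0.03), 1.86 Å for B7-Cl5 (0.95).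

Where does the transition state lie? 42% of the stretch of the path in which the bonds change lies before the transition state. How high does it stand? The calculation puts it at a barrier of 23.8 kcal/mol above the complex of the two partners, in electronic energy at B3LYP-D3(BJ)/def2-SVP in the gas phase. Beside it stands a barrier of 25.1 kcal/mol above the complex of the two partners, in electronic energy at ωB97M-V/def2-TZVP//B3LYP-D3(BJ)/def2-SVP in the gas phase. How far have the three bonds gone at that saddle point? At the transition state the three forming and breaking bonds stand, on average, at 40% of their change in bond order; under 40% counts as early and over 60% as late, so it is central; the per cent of the stretch measures something else, the place on the way. Which has come further there, the new bond to boron or the new bond to chlorine? At the transition state, C3-Cl5 is less advanced than C8-B7. And how does C8-B7 stand against the bond that breaks? At the transition state, C8-B7 is further along than B7-Cl5.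

Now the two bonds of Cl5, the one it gains on C3 and the one it loses on B7. Do they change one after the other, or in the same stretch? Along the path C3-Cl5 and B7-Cl5 change together. Where along the way does each of the three bonds reach its midpoint? C8-B7 is half changed at 35% of the stretch of the path in which the bonds change, C3-Cl5 is half changed at 53% of that stretch and B7-Cl5 is half changed at 54% of that stretch. In the calculation, the path has a single stage.

C8, C3, B7 and Cl5 are again the atoms to look at further on. At these atoms, the point at 100% of the stretch of the path in which the bonds change has an electronic energy at B3LYP-D3(BJ)/def2-SVP in the gas phase of 4.5 kcal/mol below the complex of the two partners, with 1.57 Å for C8-B7 (bond order 0.94), 1.79 Å for C3-Cl5 (0.99), 2.66 Å for B7-Cl5 (0.13). From the point at 100% of that stretch the energy has 4.5 kcal/mol yet to fall to the minimum at the product end of the path. The step has a reaction energy that comes to -9.0 kcal/mol between the minima at the two ends of the path, in electronic energy at B3LYP-D3(BJ)/def2-SVP in the gas phase.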